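Look at the board, everyone, and read this reaction from left to right: `C1[N:7](CCN(c2c(cc(cc2)C)C)C1)CCNC(c1ccco1)=O.C=C[CH2:1][Br:6]>>C1C[N+:7](CCN1c1c(cc(C)cc1)C)([CH2:1]C=C)CCNC(c1ccco1)=O.[Br-:6]`. The forecaster reasoned that two neutral partners must become an ammonium cation and a bromide anion. It concluded that charge would have to separate between them. What could pay for that separation? The forecaster argued that the only relief would come from the attraction inside the growing ion pair. The change drawn is a substitution of halide by a tertiary amine.

What else might help, going by the structures alone? The vinyl group next to C1 was expected to ease the barrier through overlap with the partly empty orbital at C1. The forecaster judged N7 a basic nitrogen whose substituents would cost a little. The forecaster assumed that the aryl-bearing nitrogen would be too remote to matter much. The side chain was thought to be the most important feature. The forecaster pictured the amide hydrogen reaching back to the departing bromide. That contact should ease the negative charge growing on bromine. Part of it might exist in the reactants, so the forecaster expected only a partial gain. At the transition state the forecaster expected the carbon-bromine bond to be well stretched, and it expected N7-C1 to be fairly advanced.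

Now you can set all of that beside the calculation. The origin of both geometries and energies is a neural network potential, OrbMol v2. For everything below, the scale is gas-phase electronic energy, from the two partners' complex, except where stated.

How high does the barrier lie, then? The computation yields a 27.1 kcal/mol barrier. The blind forecast of 16.0 kcal/mol for the barrier proved 11.1 kcal/mol too low. The barrier comes from one starting conformer.

What does the transition state look like? Its geometry has N7-C1-Br6 at 161° in the transition state. Before you weigh the two changing bonds, note that GFN2-xTB gave the Wiberg bond orders and the charges.

Take C1-Br6, the bond that breaks. The reactant shows C1-Br6 measuring 1.96 Å at the path's start. The computed saddle point has C1-Br6 of length 2.61 Å in the transition structure. The guess of 2.50 Å for C1-Br6 proved 0.11 Å too short. The same structure carries a bond order of 0.42 for C1-Br6.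

Now turn to N7-C1, the bond that forms. The saddle point carries a bond order of 0.37 for N7-C1. The product shows N7-C1 measuring 1.52 Å at the path's product end. Back at the saddle point, the computed geometry has N7-C1 of length 1.98 Å in the transition state. The guess of 2.10 Å for N7-C1 proved 0.12 Å too long. The potential aims to copy ωB97M-V/def2-TZVPD.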